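`O=Cc1ccc([C:4]#[N+:2][S-:8])cc1.C[CH:1]=[CH2:3]>>C[C@H:1]1[S:8][N:2]=[C:4](c2ccc(C=O)cc2)[CH2:3]1`

`O=Cc1ccc([C:4]#[N+:2][S-:8])cc1.CO[CH:1]=[CH2:3]>>CO[C@@H:1]1[S:8][N:2]=[C:4](c2ccc(C=O)cc2)[CH2:3]1`

One class holds both reactions shown: taken from left to right as drawn, either one is a 1,3-dipolar cycloaddition of a nitrile sulfide to an alkene.

The single change between the two reactions lies on C1: the methyl member has a methyl group there, and the methoxy member has a methoxy group, bonded to C1 through its oxygen atom. On the left-hand side of each reaction stand two separate molecules. One is the nitrile sulfide, in which C4, N2 and S8 form a chain, with a benzene ring on C4 that carries a formyl group in the para position. The other is the alkene, with a double bond between C1 and C3. On the right-hand side stands one molecule, with a five-membered ring of C1, S8, N2, C4 and C3. The right-hand side has two bonds that the left-hand side has not: C4-C3 and S8-C1. C3-C1 drops to a single bond. C4-N2, a triple bond on the left-hand side, is a double bond on the right-hand side. The formal positive charge on N2 and the formal negative charge on S8 are gone from the right-hand side. The changed group stands directly on an atom whose bonds change, on both sides. On the left-hand side it sits on the alkene carbon C1, and C3 is the methylene end of the double bond. On the right-hand side it sits on the ring carbon C1, which is bonded to S8 and C3.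

The structures of reactants and products were optimised once, at B3LYP-D3(BJ)/def2-SVP, and both levels use them; for both members the reaction energy is taken between the separate, relaxed molecules of the two sides, right-hand side less left-hand side; neither the kind of energy nor the medium changes: each number is an electronic reaction energy in the gas phase; reaction energies are ranked with their signs, the more negative being the lower, and not ranked at 1.0 kcal/mol or less apart.

At B3LYP-D3(BJ)/def2-SVP the methyl member shows a reaction energy of -46.1 kcal/mol, the methoxy member one of -43.4 kcal/mol; the methyl member's reaction energy is the lower of the two, by 2.7 kcal/mol.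

At B3LYP-D3(BJ)/def2-TZVP the reaction energy of the methyl member is -42.8 kcal/mol and that of the methoxy member -40.5 kcal/mol: a difference of 2.3 kcal/mol, and the methyl member lies lower.

The methoxy member's reaction energy less the methyl member's equals the energy of an exchange on paper, in which the methoxy member's reaction runs forwards and the methyl member's backwards.

The methyl member's reaction energy shifts by +3.3 kcal/mol between B3LYP-D3(BJ)/def2-SVP and B3LYP-D3(BJ)/def2-TZVP; the methoxy member's shifts by +2.9 kcal/mol: the difference goes from +2.7 kcal/mol to +2.3 kcal/mol, a change of 0.4 kcal/mol.

Within the class (1,143 counted pairs from 638 reactions), this change of level shifts a reaction energy by 3.6 kcal/mol and the difference within a pair by 0.5 kcal/mol, median sizes; in eight pairs out of ten the difference changes by at most 1.1 kcal/mol; a lower member can be named at B3LYP-D3(BJ)/def2-SVP in 887 pairs: at B3LYP-D3(BJ)/def2-TZVP the same member is lower in 827, the other in none, and the call is too close in 60; the pairs counted for the class include this pair.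

For one more pair from the class, the difference at B3LYP-D3(BJ)/def2-SVP serves as the estimate at B3LYP-D3(BJ)/def2-TZVP, to within 1.1 kcal/mol eight times out of ten; the ranking is kept in 827 of 887 ranked pairs; one reaction energy alone shifts by 3.6 kcal/mol in the median, at least double the 0.5 kcal/mol of a difference; what is measured is the change of level, not the error of either level.

Held against that rule, this pair's difference changes by 0.4 kcal/mol, within the rule's 1.1 kcal/mol; at B3LYP-D3(BJ)/def2-SVP as at B3LYP-D3(BJ)/def2-TZVP, the lower reaction energy belongs to the methyl member.

How often such an estimate holds was counted on some computed cases of the class; for further cases it may hold less often.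

The reaction energies are better taken from ωB97M-V/def2-TZVP, which on the same geometries gives -54.0 kcal/mol for the methyl member and -51.8 kcal/mol for the methoxy member.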